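Which bonds have to be made and broken in `CC(C)O[C:7]1=[CH:2][C@H:10]2[CH2:5][CH2:4][C@@H:11]1[C:3](C#N)=[C:1]2C#N>>CC(C)O[c:7]1[cH:2][cH:10][c:1](C#N)[c:3](C#N)[cH:11]1.[CH2:5]=[CH2:4]`?

The step drawn here, read from left to right, is a retro-Diels-Alder loss of an alkene from a bicyclooctadiene to an arene.

Two bonds break, C10-C5 and C11-C4. Between atoms that stand apart in the reactant, none forms. Every other change lies between atoms that are already joined.

What does the reactant look like? In `CC(C)O[C:7]1=[CH:2][C@H:10]2[CH2:5][CH2:4][C@@H:11]1[C:3](C#N)=[C:1]2C#N`, the bridgehead carbons C10 and C11 each bear one hydrogen and are joined by three bridges of two carbons. One bridge is saturated: C5 on C10 and C4 on C11, both methylene carbons. Another is the double bond C2-C7, with C2 on C10 and C7 on C11. The third is the double bond C1-C3, with C1 on C10 and C3 on C11. Any two bridges and the bridgeheads make a six-membered ring, and the reactant has three such rings.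

What sits at the reacting atoms? C7 bears an isopropoxy group through its oxygen, and C2 bears a hydrogen. C1 and C3 each bear a cyano group. C4 and C5 each bear two hydrogens.

What becomes of the saturated bridge? C4-C5 rises to a double bond, and these two carbons leave as ethene, `C=C`.

What becomes of the ring that holds both double bonds? C10-C2, C10-C1, C7-C11 and C11-C3 gain double-bond character. C2-C7 and C3-C1, drawn double in the reactant, become bonds of the arene ring.

What is new in `CC(C)Oc1ccc(C#N)c(C#N)c1`? It has a benzene ring of six carbons, in which the former bridgeheads each bear a single hydrogen and the two cyano groups stand on neighbouring carbons.

Counted from the reactant at its lowest located minimum; in this class one molecule passes through the saddle point; all at B3LYP-D3(BJ)/def2-SVP, geometries and harmonic frequencies too, as an ideal gas at 298.15 K and 1 atm. The Gibbs free energy of activation is the electronic barrier plus the changes in zero-point energy and thermal enthalpy, plus the entropy term, which is minus the temperature times the change in entropy. This reaction's barrier: 31.5 kcal/mol in electronic energy, 28.2 kcal/mol in free energy; the correction is -3.3 kcal/mol. By itself the entropy term is -0.7 kcal/mol: on one molecule's way to the saddle point, translation and nearly all rotation stay as they were. Four in five of 113 counted reactions of the class show a correction from -3.4 kcal/mol to -2.7 kcal/mol, median -3.0 kcal/mol; here it lies inside that range. What to try on a further reaction of the class: take off 3.0 kcal/mol, allow a margin of 0.4 kcal/mol; at least four cases in five stayed inside that. What the median correction gives here, 28.5 kcal/mol, misses the computed 28.2 kcal/mol by 0.3 kcal/mol: inside the margin.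

How often such an estimate holds was counted on some computed cases of the class; for further cases it may hold less often.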